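`C[C@@:2](C(=O)C(F)(F)F)([CH2:9][CH:7]=[CH2:3])[CH:6]=[CH2:8]>>C/[C:2](C(=O)C(F)(F)F)=[CH:6]\[CH2:8][CH2:3][CH:7]=[CH2:9]`

`C[C@:2](C(F)(F)C(F)(F)F)([CH2:9][CH:7]=[CH2:3])[CH:6]=[CH2:8]>>C/[C:2](C(F)(F)C(F)(F)F)=[CH:6]\[CH2:8][CH2:3][CH:7]=[CH2:9]`

Read from left to right, both reactions drawn here are of one class: each is a Cope rearrangement.

The single change between the two structures is the group on C2: the trifluoroacetyl member carries a trifluoroacetyl group there, the pentafluoroethyl member a pentafluoroethyl group. All else in the two reactants is the same. C2 is a quaternary stereocentre that also bears a methyl group, a vinyl group made of C6 and C8, and an allyl group made of C9, C7 and C3. The six carbons C8, C6, C2, C9, C7 and C3 form a chain with a double bond at each end. In both reactions, C3-C8 forms between the two ends of this chain, and C9-C2 breaks in its middle. In the same step, C3-C7 and C6-C8 each drop to a single bond, while C7-C9 and C2-C6 each rise to a double bond. At the transition state the reacting atoms form a ring of six atoms, a chair in both members. The changed group stands directly on C2, one end of the breaking bond. Each product is an open-chain diene in which the methyl group and the changed group stay on C2, two methylene groups, C8 and C3, join C6 to C7, and C9 ends the chain as a terminal methylene.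

The zero of both barriers is the reactant at its lowest located minimum; the numbers compared are electronic energies in the gas phase; a gap is called only where it is larger than 1.0 kcal/mol; the geometries come from B3LYP-D3(BJ)/def2-SVP for both levels.

The barriers at B3LYP/def2-SVP are 27.8 kcal/mol for the trifluoroacetyl member and 29.9 kcal/mol for the pentafluoroethyl member, a gap of 2.1 kcal/mol with the trifluoroacetyl member as the lower.

At B3LYP-D3(BJ)/def2-SVP one finds a barrier of 25.0 kcal/mol for the trifluoroacetyl member and of 27.7 kcal/mol for the pentafluoroethyl member; between the two lies a gap of 2.7 kcal/mol, the trifluoroacetyl member being the lower.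

The change from B3LYP/def2-SVP to B3LYP-D3(BJ)/def2-SVP moves the trifluoroacetyl member's barrier by -2.8 kcal/mol and the pentafluoroethyl member's by -2.2 kcal/mol: the gap (the pentafluoroethyl member's barrier less the trifluoroacetyl member's) goes from +2.1 kcal/mol to +2.7 kcal/mol and so moves by 0.6 kcal/mol.

Among 249 counted pairs that 192 reactions of the class form, barriers move by 2.7 kcal/mol in the median, gaps by 0.5 kcal/mol, each taken without its sign; in eight of ten pairs the gap moves by 0.9 kcal/mol at most; of the 152 pairs whose gap is called at B3LYP/def2-SVP, the order is kept at B3LYP-D3(BJ)/def2-SVP by 130, turned round by 1 and too close to call for 21; this pair is one of those counted.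

As for a further pair of this class, carry the gap over from B3LYP/def2-SVP to B3LYP-D3(BJ)/def2-SVP unchanged and allow 0.9 kcal/mol, which covers eight cases of ten; the barriers themselves move at least twice as far: 2.7 kcal/mol in the median against 0.5 kcal/mol; what is counted is how the change of level carries through a pair, not the error of either level.

The gap of this pair moves by 0.6 kcal/mol, which lies within the 0.9 kcal/mol of eight in ten; and the order stands: the lower barrier is the trifluoroacetyl member's at B3LYP/def2-SVP and at B3LYP-D3(BJ)/def2-SVP.

How often such an estimate holds was counted on some computed cases of the class; for further cases it may hold less often.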